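In the reaction `C[C:4](C)=[N:9]/[CH:2]=[C:7](\C)N>>C[C:4]1(C)[N:9]=[CH:2][C:7]1(C)N`, two methyl groups sit on C4, which is double-bonded to N9; C2 bears one hydrogen and stands between N9 and C7; C7 bears a methyl group and an amino group and is double-bonded to C2. The steps classed with this one are steps that start from one molecule, taken from a public data set and computed anew; they share one pattern of bonds with it: a carbon-carbon bond forms, a carbon-nitrogen single bond becomes a double bond, a carbon-carbon double bond becomes a single bond and a carbon-nitrogen double bond becomes a single bond. The sorting looks at the changing bonds and at which of them share an atom, at nothing beyond in the molecule; the members hold up to 10 non-hydrogen atoms. The reactant `C[C:4](C)=[N:9]/[CH:2]=[C:7](\C)N` is an open-chain azadiene: four heavy atoms, C4, N9, C2 and C7, run in a row, with a double bond at each end of the row and the single bond C2-N9 in the middle. Its imine end lies at C4 and its enamine end at C7, and neither C4 nor C7 bears a hydrogen. The step joins these two ends: C7-C4 forms, C7-C2 drops to a single bond, C2-N9 rises to a double bond and C4-N9 drops to a single bond. At the saddle point the reacting atoms form a ring of four atoms. The product `C[C:7]1(N)[CH:2]=[N:9][C:4]1(C)C` is a cyclic imine with a four-membered ring, in which C4 carries its two methyl groups, C7 carries its methyl and amino groups, and C2, with its hydrogen, and N9 make up the one double bond of the ring. The geometries come from B3LYP-D3(BJ)/def2-SVP; the barriers, electronic energies in the gas phase, count from the minimum at the reactant end of the path. Between M06-2X/def2-TZVP and ωB97M-V/def2-TZVP this step's barrier moves by -2.1 kcal/mol: from 41.7 kcal/mol to 39.6 kcal/mol. In its class, 289 steps computed alike, the same change comes to -2.1 kcal/mol in the median and to between -2.8 kcal/mol and -1.5 kcal/mol in eight of ten: this step lies inside that span. For a next step of this class computed alike, add the class's median to its barrier at M06-2X/def2-TZVP and allow 0.7 kcal/mol either way for the barrier at ωB97M-V/def2-TZVP: of the steps counted, eight of ten or more bear that out. Left as it stands, this step's 41.7 kcal/mol at M06-2X/def2-TZVP lies 2.1 kcal/mol from its barrier at ωB97M-V/def2-TZVP; adding the median gives 39.6 kcal/mol and leaves 0.0 kcal/mol: within the allowance. This step is one of the 289 steps counted.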